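Let us start with what is drawn. The diene is `C[C:7]1=[CH:4][CH:3]=[CH:9]C1`, a five-membered ring whose diene unit runs from C7 through C4 and C3 to C9, and C7 carries a methyl group. Its partner is `[CH2:2]=[CH:8]C(=O)OC`, where C8 bears the ester group and C2 is the plain methylene end. Two bonds form: C7-C8 closes and C9-C2 closes. C4-C3 rises to a double bond, while C7-C4, C3-C9 and C8-C2 each drop to a single bond. The reacting atoms form a ring of six atoms at the exo transition state, with the ester carbonyl group s-cis to the C8-C2 double bond, and the product is the bicycle `COC(=O)[C@@H]1C[C@H]2C=C[C@]1(C)C2`.

What would one say before any number? The forecaster reasoned that the ester group on C8 and the methyl group on C7 should pair the two partners well. It thought that a ring already fixed in the reactive arrangement should ease the climb. The forecaster argued that joining the methyl-bearing carbon to the ester-bearing carbon would cost something, and that the exo arrangement should add a small penalty. For the reaction energy, the forecaster reasoned that trading two pi bonds for two sigma bonds should release plenty of energy.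

Now we need a convention: energies are given in electronic energy at ωB97M-V/def2-TZVP//B3LYP-D3(BJ)/def2-SVP in the gas phase, unless something else is named, and a barrier is counted from the separated molecules. For this saddle point we obtain an 11.8 kcal/mol barrier in electronic energy above the separated molecules at ωB97M-V/def2-TZVP//B3LYP-D3(BJ)/def2-SVP in the gas phase. On the height of the climb, the blind forecast of 15.5 kcal/mol for the barrier in electronic energy above the separated molecules at ωB97M-V/def2-TZVP//B3LYP-D3(BJ)/def2-SVP in the gas phase came out 3.7 kcal/mol too high. Across the step the calculation finds a -30.8 kcal/mol reaction energy in electronic energy between the separate, relaxed molecules of the two sides at ωB97M-V/def2-TZVP//B3LYP-D3(BJ)/def2-SVP in the gas phase. The blind forecast of -30.0 kcal/mol for the reaction energy in electronic energy between the separate, relaxed molecules of the two sides at ωB97M-V/def2-TZVP//B3LYP-D3(BJ)/def2-SVP in the gas phase came out 0.8 kcal/mol too high, which counts as a hit.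

Next we move the starting point of the count. With the two partners already in contact, the same saddle point stands as a 17.0 kcal/mol barrier in electronic energy above the complex of the two partners at ωB97M-V/def2-TZVP//B3LYP-D3(BJ)/def2-SVP in the gas phase. At the geometry's own level, counted from the complex of the two partners the barrier in electronic energy at B3LYP-D3(BJ)/def2-SVP in the gas phase is 7.4 kcal/mol higher than counted from the separated molecules. One caution: in a basis of this size each partner borrows the other's basis functions once the two are close, which lowers the complex and the transition state by a few kcal/mol against the separated molecules (basis-set superposition).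

Then we swap the level while the geometries stay put: keeping the structures of the saddle point and of the minima on both sides as B3LYP-D3(BJ)/def2-SVP gave them, the barrier in electronic energy above the separated molecules in the gas phase is 5.3 kcal/mol at B3LYP-D3(BJ)/def2-SVP, 5.0 kcal/mol at B3LYP-D3(BJ)/6-31G(d), 9.8 kcal/mol at B3LYP-D3(BJ)/def2-TZVP, 9.4 kcal/mol at ωB97X-D/def2-SVP and 11.8 kcal/mol at ωB97M-V/def2-TZVP. Taking the shifts one at a time, set against B3LYP-D3(BJ)/def2-SVP, B3LYP-D3(BJ)/6-31G(d)//B3LYP-D3(BJ)/def2-SVP moves the barrier, counted from the separated molecules, by 0.3 kcal/mol, which counts as about the same, both in electronic energy in the gas phase. With the bigger basis, set against B3LYP-D3(BJ)/def2-SVP, B3LYP-D3(BJ)/def2-TZVP//B3LYP-D3(BJ)/def2-SVP raises the barrier, counted from the separated molecules, by 4.5 kcal/mol, both in electronic energy in the gas phase. With the other functional, set against B3LYP-D3(BJ)/def2-SVP, ωB97X-D/def2-SVP//B3LYP-D3(BJ)/def2-SVP raises the barrier, counted from the separated molecules, by 4.1 kcal/mol, both in electronic energy in the gas phase.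

The medium comes at the end. For toluene, going from the gas phase to a conductor-like polarizable continuum model of toluene at B3LYP-D3(BJ)/def2-SVP, in electronic energy, moves the barrier, counted from the separated molecules, by 0.5 kcal/mol, which counts as about the same, and going from the gas phase to the SMD (solvation model based on density) continuum model of toluene at B3LYP-D3(BJ)/def2-SVP, in electronic energy, raises the barrier, counted from the separated molecules, by 1.4 kcal/mol. For acetonitrile, going from the gas phase to a conductor-like polarizable continuum model of acetonitrile at B3LYP-D3(BJ)/def2-SVP, in electronic energy, moves the barrier, counted from the separated molecules, by 0.8 kcal/mol, which counts as about the same, and going from the gas phase to the SMD (solvation model based on density) continuum model of acetonitrile at B3LYP-D3(BJ)/def2-SVP, in electronic energy, raises the barrier, counted from the separated molecules, by 1.4 kcal/mol.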